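Student: If all I have are the drawn molecules, how far can I reason toward the height of this step and the look of its saddle point?

Tutor: Let us begin with what the forecaster could see, and what it could not. It had the structures, the bonds that change, the level, the medium and the question; it had no number from the calculation. You stand in the same place, so let us look at the same drawing. The reaction as drawn is `[NH:9]=[NH:8].Fc1cccc([CH:4]=[O:3])c1>>Fc1cccc([CH2:4][OH:3])c1.[N:9]#[N:8]`. The step drawn here, read from left to right, is a transfer of two hydrogens from cis-diimide to a carbonyl group. Partner A is `[NH:9]=[NH:8]`, which bears H8, H9, N8 and N9, and partner B is `[O:3]=[CH:4]c1cccc(F)c1`, which bears O3 and C4.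

Read the labels slowly. H9 travels from N9 to C4, and H8 travels from N8 to O3. Two bonds form, H9-C4 and H8-O3, and two break, H9-N9 and N8-H8. C4-O3 drops to a single bond, and N9 and N8 leave as dinitrogen with its triple bond.

From this drawing the forecaster pictured both hydrogens crossing in one tight cyclic arrangement. It reasoned that the new triple bond would make the step strongly favourable, and that this pull should draw the transition state toward the reactant side. The forecaster thought the oxygen end would take H8 readily as a proton. It argued that C4 would have to accept H9 from a nitrogen that would be a poor hydride donor. The forecaster concluded that the two transfers would be unequal, with H9 reaching C4 ahead of H8 reaching O3. It expected a clear stretch in H9-N9. It expected H8-O3 to stay longer than that, since that transfer should lag. The forecaster reasoned that two molecules brought into one arrangement would lose freedom of motion, and that this loss would add a penalty on top of the electronic barrier. The forecaster concluded that the transition state would be central overall, with one transfer ahead, one behind and that pull on it.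

Now for the calculation. The level is ωB97M-V/def2-TZVP//B3LYP-D3(BJ)/def2-SVP in the gas phase and the energies are given in free energy (low modes after Grimme, 1 atm), unless something else is named; a barrier is counted from the separated molecules. The saddle point carries a single imaginary frequency of 737i cm-1, and along the path the bonds change in one stage. For the whole step the calculation gives a reaction energy in free energy (low modes after Grimme, 1 atm) between the separate, relaxed molecules of the two sides at ωB97M-V/def2-TZVP//B3LYP-D3(BJ)/def2-SVP in the gas phase that comes to -64.9 kcal/mol. The height of the saddle point itself comes out as a barrier in free energy (low modes after Grimme, 1 atm) above the separated molecules at ωB97M-V/def2-TZVP//B3LYP-D3(BJ)/def2-SVP in the gas phase that comes to 13.7 kcal/mol. The blind forecast of 32.0 kcal/mol for the barrier in free energy (low modes after Grimme, 1 atm) above the separated molecules at ωB97M-V/def2-TZVP//B3LYP-D3(BJ)/def2-SVP in the gas phase lies 18.3 kcal/mol over the calculated value.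

What does each partner pay at the saddle point? The electronic distortion energy of partner A at B3LYP-D3(BJ)/def2-SVP in the gas phase, 9.9 kcal/mol, is larger than that of partner B, 5.1 kcal/mol. Set beside these stands an electronic interaction energy of -21.7 kcal/mol between the two distorted partners at the transition state at B3LYP-D3(BJ)/def2-SVP in the gas phase.

Now the geometry, starting on the nitrogen side. The path opens with H9-N9 at 1.07 Å at the reactant end of the path, and the saddle point has H9-N9 at 1.16 Å at the transition state. The forecast of 1.30 Å for H9-N9 is 0.14 Å longer than the calculated value. H9-N9 at the transition state, 1.16 Å, and N8-H8, 1.15 Å, are about the same.

On the oxygen side the path ends with H8-O3 at 0.97 Å at the product end of the path, and the optimised saddle point has H8-O3 at 1.37 Å at the transition state. The forecast of 1.35 Å for H8-O3 is 0.02 Å shorter than the calculated value and counts as a hit. On the carbon side the saddle point has H9-C4 at 1.61 Å.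

Lengths give one view of the saddle point, and the electrons give another. The bond orders are of Wiberg's kind, in the IAO basis and the charges are IAO charges, at B3LYP-D3(BJ)/def2-SVP. Between the frontier orbitals, the gap from the HOMO of partner A to the LUMO of partner B at B3LYP-D3(BJ)/def2-SVP, 4.4 eV, is smaller than the gap from the HOMO of partner B to the LUMO of partner A at B3LYP-D3(BJ)/def2-SVP, 5.8 eV. Partner A has given up 0.20 e of charge at the transition state, and partner B has taken up 0.20 e of charge at the transition state.

Now the look of the saddle point, bond by bond. The bond order of H8-O3 at the transition state, 0.28, is larger than that of H9-C4, 0.22, and the bond order of H9-N9 at the transition state, 0.68, is larger than that of N8-H8, 0.62. The nitrogen pair and the carbonyl group stand at a bond order of 2.22 for N9-N8 at the transition state and a bond order of 1.47 for C4-O3. H9-C4 has made 19% of its change in bond order, and H9-N9 has made 21% of its change in bond order. H8-O3 has made 25% of its change in bond order, and N8-H8 has made 24% of its change in bond order. By these bond orders, the forecast that H9 would reach C4 ahead of H8 reaching O3 does not hold: H8-O3 is slightly ahead. The four forming and breaking bonds have made 22% of their change in bond order on average, with a synchronicity of 0.93 at the transition state. The blind forecast that the transition state would be central does not hold: the saddle point is early.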